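One drawing, one first thought. `C[C:6](=[O:4])[CH:5](O)[NH2:9]>>[H]/[N:9]=[C:5](\O)[CH:6](C)[OH:4]`. The forecaster thought at once of a concerted double hydrogen transfer, an internal redox isomerization. I read the atoms for myself before going on. C5 carries H5, a hydroxyl group and N9. N9 carries H9. C6 is the carbonyl carbon next door, with O4 and a methyl group. Across the arrow, C6-H5 forms and O4-H9 forms. C5-H5 breaks and N9-H9 breaks. C5-N9 rises to a double bond and C6-O4 drops to a single bond. So two hydrogens change partners in this one step.

Now back to the forecaster's reasoning. The forecaster pictured H5 leaving C5 as a hydride and landing on C6. The forecaster pictured H9 leaving N9 as a proton and landing on O4. The forecaster reasoned that the nitrogen lone pair would be the engine. It expected N9 to push electron density into C5 as H9 left. That push should expel H5 toward C6. The forecaster judged the geometry demanding. It expected H5 to bridge C5 and C6 with both partial bonds stretched. It expected the proton to travel a bent path from N9 to O4. The forecaster reasoned toward its barrier from that demanding geometry. The forecaster judged that the product would not be strongly stabilized. It expected H5 to sit roughly midway between C5 and C6. It expected H9 to sit close to O4 already, since the oxygen should become more basic as H5 arrived. The forecaster concluded that the transition state would be central.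

I commit to the calculation now, one question at a time. Before any energy I fix the terms: unless something else is named, an energy here is an electronic energy at M06-2X/def2-TZVP on geometries from B3LYP-D3(BJ)/def2-SVP in the gas phase, and a barrier is counted from the minimum at the reactant end of the path. How high is the climb? The calculation gives a barrier of 46.4 kcal/mol in electronic energy above the minimum at the reactant end of the path at M06-2X/def2-TZVP//B3LYP-D3(BJ)/def2-SVP in the gas phase. The blind forecast of 47.0 kcal/mol for the barrier in electronic energy above the minimum at the reactant end of the path at M06-2X/def2-TZVP//B3LYP-D3(BJ)/def2-SVP in the gas phase came out 0.6 kcal/mol too high, which counts as a hit. Then I want the balance of the whole step. Next comes a reaction energy in electronic energy between the minima at the two ends of the path at M06-2X/def2-TZVP//B3LYP-D3(BJ)/def2-SVP in the gas phase that comes to -1.1 kcal/mol.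

Now the moving hydrogens, and H5 comes up next. On the side it leaves, I read a C5-H5 distance of 1.11 Å at the reactant end of the path, and then a C5-H5 distance of 1.60 Å at the transition state. The forecast of 1.38 Å for C5-H5 came out 0.22 Å too short. I move to the side that receives it. There I read a C6-H5 distance of 1.34 Å, and next comes a C6-H5 distance of 1.11 Å at the product end of the path.

H9 is my second hydrogen. On N9 it begins with an N9-H9 distance of 1.02 Å at the reactant end of the path, and then stands at an N9-H9 distance of 1.03 Å at the transition state. Toward O4 the calculation has an O4-H9 distance of 1.99 Å. The forecast of 1.22 Å for O4-H9 came out 0.77 Å too short.

Distances are done. Next I fix the terms for bonds and atoms: the charges are IAO charges and the bond orders are of Wiberg's kind, in the IAO basis, at B3LYP-D3(BJ)/def2-SVP. I take the charges atom by atom, each beside its own starting value. On H5 I find 0.12 e on H5 at the reactant end of the path, and then 0.04 e on H5 at the transition state. On C5 I find 0.15 e on C5 at the reactant end of the path, and then 0.33 e on C5 at the transition state. On O4 I find -0.40 e on O4 at the reactant end of the path, and then -0.63 e on O4 at the transition state.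

Bond orders come next, hydrogen by hydrogen. Around H5 I read a C5-H5 bond order of 0.29 beside a C6-H5 bond order of 0.49. Around H9 I read an N9-H9 bond order of 0.81 beside an O4-H9 bond order of 0.07. Now the sequence along the path. Along the path C5-H5 changes before N9-H9. Along the path N9-H9 and O4-H9 change together. The path has a single stage.

One last question remains: how far has each bond come? C5-H5 stands at 68% of its change in bond order at the transition state, and C6-H5 stands at 54% of its change in bond order. N9-H9 stands at 9% of its change in bond order, and O4-H9 stands at 6% of its change in bond order. The four bonds share a synchronicity of 0.48 at the transition state. On average the four forming and breaking bonds stand at 34% of their change in bond order at the transition state. The blind forecast that the transition state would be central does not hold: the saddle point is early.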